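Two bonds have to be made in `C[N-:9][N+:5]#[C:7]C(F)(F)F.Fc1ccccc1C[C:6]#[CH:4]>>C[n:9]1[n:5][c:7](C(F)(F)F)[cH:4][c:6]1Cc1ccccc1F`: C7-C4 and N9-C6. No link between atoms has to be cut: N9, N5 and C7 stay joined as a chain, and C4 stays joined to C6. C7-N5 and C4-C6 are drawn as triple bonds on the left and stand in the ring on the right. N9 carries a methyl group and C7 the trifluoromethyl group. C4 keeps its hydrogen, and C6 carries the methylene link to the fluorinated benzene ring. The new bonds tie the ends of the chain to the two alkyne carbons, so a ring of five atoms closes in the product.

The step drawn here, read from left to right, is a 1,3-dipolar cycloaddition of a nitrile imine to an alkyne.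

Where do the structures come from? The saddle point and the minima on both sides were optimised at B3LYP-D3(BJ)/def2-SVP, and each other level is a single point on those geometries. At the saddle point, the reacting atoms form a ring of five atoms.

How high is the barrier, and how far does its number differ from level to level? For the energies, the level here is B3LYP-D3(BJ)/def2-SVP in the gas phase and the kind of energy electronic energy, save where another is named; a barrier is measured from the complex of the two partners.

What does the dispersion term do to this barrier? In the calculation, at B3LYP-D3(BJ)/def2-SVP, in electronic energy, the D3(BJ) dispersion term moves the barrier, counted from the complex of the two partners, by 0.7 kcal/mol, which counts as about the same.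

What does a change of basis set do? Here the functional stays and the basis set is the one thing that changes: with B3LYP-D3(BJ)/def2-SVP as the reference, B3LYP-D3(BJ)/def2-TZVP//B3LYP-D3(BJ)/def2-SVP gives a barrier, counted from the complex of the two partners, that is 1.4 kcal/mol higher, in electronic energy in the gas phase.

The remaining level differs from the geometry's own in functional and in basis set. For that change, with B3LYP-D3(BJ)/def2-SVP as the reference, PBE0-D3(BJ)/def2-TZVP//B3LYP-D3(BJ)/def2-SVP moves the barrier, counted from the complex of the two partners, by no more than 0.5 kcal/mol, which counts as about the same, in electronic energy in the gas phase.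

That leaves the barriers themselves, in the same order of levels. Level after level on the same structures (the saddle point and the minima on both sides, from B3LYP-D3(BJ)/def2-SVP), the barrier in electronic energy above the complex of the two partners in the gas phase reads 8.8 kcal/mol at B3LYP-D3(BJ)/def2-SVP, 9.5 kcal/mol at B3LYP/def2-SVP, 10.2 kcal/mol at B3LYP-D3(BJ)/def2-TZVP and 9.3 kcal/mol at PBE0-D3(BJ)/def2-TZVP.

What separates the two ends of the path? The geometry's own level gives a reaction energy of -111.0 kcal/mol in electronic energy between the minima at the two ends of the path at B3LYP-D3(BJ)/def2-SVP in the gas phase. Next comes a reaction energy of -110.5 kcal/mol in electronic energy between the minima at the two ends of the path at B3LYP/def2-SVP//B3LYP-D3(BJ)/def2-SVP in the gas phase. The third entry is a reaction energy of -103.3 kcal/mol in electronic energy between the minima at the two ends of the path at B3LYP-D3(BJ)/def2-TZVP//B3LYP-D3(BJ)/def2-SVP in the gas phase. The series closes with a reaction energy of -115.8 kcal/mol in electronic energy between the minima at the two ends of the path at PBE0-D3(BJ)/def2-TZVP//B3LYP-D3(BJ)/def2-SVP in the gas phase.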